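Read from the drawing, the reaction `c1ccc([C:6]#[N+:5][S-:9])cc1.C[C:2]#[C:1]c1ccco1>>C[c:2]1[s:9][n:5][c:6](-c2ccccc2)[c:1]1-c1ccco1` has a phenyl group on C6 of one reactant, while the other carries a methyl group on C2 and, on C1, a furan ring joined through its carbon next to the ring oxygen. The step drawn here, read from left to right, is a 1,3-dipolar cycloaddition of a nitrile sulfide to an alkyne. The nitrile sulfide `[S-:9][N+:5]#[C:6]c1ccccc1` is an overall neutral molecule drawn with separated charges: N5 carries a formal positive charge, S9 a formal negative charge, and C6-N5 is drawn as a triple bond. The alkyne `C[C:2]#[C:1]c1ccco1` has its triple bond between C1 and C2, and the two ends of that bond bear different groups. The one product, `C[c:2]1[s:9][n:5][c:6](-c2ccccc2)[c:1]1-c1ccco1`, is an isothiazole, a five-membered ring with sulfur and nitrogen as neighbours. Two bonds are new on the product side: C6-C1 joins the phenyl-bearing carbon of the nitrile sulfide to the furan-bearing carbon of the alkyne, and S9-C2 joins the sulfur to the methyl-bearing carbon. The drawing thus shows one of the two possible pairings of the alkyne's ends with the ends of the nitrile sulfide. No pair of atoms bonded on the reactant side comes apart, and no bond breaks. C6-N5 and C1-C2 are triple as drawn in the reactants; in the product neither stands as a triple bond any longer, and each is a bond of the ring. The formal charges on N5 and S9 are gone on the product side. A reaction energy here is the product side's energy less the reactant side's, taken between the separate, relaxed molecules of the two sides; throughout this class two molecules become one; energies, geometries and harmonic frequencies alike come from B3LYP-D3(BJ)/def2-SVP, gas phase; 298.15 K, every species an ideal gas at 1 atm. This step's reaction energy: -75.2 kcal/mol in electronic energy, -55.8 kcal/mol in free energy; the correction is +19.4 kcal/mol. Two molecules end as one, so free motion has turned into vibration: the entropy term alone comes to +16.9 kcal/mol; the remaining +2.5 kcal/mol of the correction comes from zero-point energy and thermal enthalpy. Whatever the class, over 22,021 computed steps in which two molecules become one, the largest with 28 non-hydrogen atoms, the correction has a median of +18.1 kcal/mol, and four in five lie between +16.1 kcal/mol and +19.7 kcal/mol; so a step of no known class is estimated by its electronic reaction energy plus 18.1 kcal/mol, with 2.0 kcal/mol as the margin. The margin is too narrow for some kinds of joining, though, whose correction is only about 15 kcal/mol. Among 396 counted steps of this class the median correction is +17.4 kcal/mol; +15.9 kcal/mol to +19.4 kcal/mol holds four in five; the step told here stands at the upper end of that range. The reaction energy in free energy of a further step of this class is estimated by its electronic reaction energy plus 17.4 kcal/mol, the margin being 2.0 kcal/mol, as far as that range reaches from the median; neither margin says how accurate a reaction energy is at this level: each measures the spread of the correction. Worked on this step, the rule by the count of molecules gives -57.1 kcal/mol; computed: -55.8 kcal/mol; 1.3 kcal/mol apart, inside the count's margin of 2.0 kcal/mol. The class's rule, worked likewise: -75.2 kcal/mol plus 17.4 kcal/mol gives -57.8 kcal/mol, 2.0 kcal/mol from the computed -55.8 kcal/mol, inside the class's margin of 2.0 kcal/mol; on this step the rule by the count of molecules is the closer of the two. With the geometries unchanged, a better level, ωB97M-V/def2-TZVP, gives this step an electronic reaction energy of -83.9 kcal/mol.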